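Let us begin with what the forecaster could see: the two structures, the bonds that change, the level, the medium and the question put to it. It could see no number from the calculation. So we stand where it stood, with only the drawing in front of us, and we write the step on the board: `CO[C:6]1=[CH:3][CH:7]=[CH:1]C1.FC[CH:9]=[O:2]>>CO[C@:6]12C[C@H:1]([CH:7]=[CH:3]1)[C@@H:9](CF)[O:2]2`.

The step drawn here, read from left to right, is a hetero-Diels-Alder reaction of a diene with a heterodienophile.

Partner A is `CO[C:6]1=[CH:3][CH:7]=[CH:1]C1`, which bears C1, C3, C6 and C7, and partner B is `[O:2]=[CH:9]CF`, which bears O2 and C9.

What can we read off the drawing? The ring of partner A has five atoms, and C6 carries the methoxy group. C9 is the carbonyl carbon of partner B, O2 is its oxygen, and C9 also carries the fluoromethyl group. Between the two sides, C1-C9 forms and C6-O2 forms, so two new bonds close. C7-C3 rises to a double bond, while C1-C7, C3-C6 and C9-O2 each drop to a single bond. In the product, C6 holds both the methoxy oxygen and the ring oxygen.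

Now the forecaster's reasoning, in brief. The forecaster reasoned that the methoxy group would donate into the diene and that the largest nucleophilic coefficient would sit at C1. It reasoned that C9 would be the electrophilic end of the carbonyl group, and that the fluoromethyl group would make that end more electrophilic still. The forecaster concluded that the carbon-carbon bond would be well on its way while the carbon-oxygen bond would still be long. The forecaster judged that a preorganized, electron-rich diene and an activated aldehyde would face a barrier lower than that of an unactivated pair. The forecaster inferred that the transition state would lie early: both distances would be far from their final values and the product side would be exothermic.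

Now we turn to the calculation. The saddle point is the exo one, and its reacting atoms form a ring of six atoms. This structure has a single imaginary frequency of 423i cm-1, and the path runs in one stage.

What do the new bonds look like at this point? The optimised structure has C1-C9 measuring 1.92 Å at the transition state. The forecast of 2.05 Å for C1-C9 turned out 0.13 Å too long, which counts as a hit. Across the ring we find C6-O2 measuring 2.26 Å. The forecast of 2.45 Å for C6-O2 turned out 0.19 Å too long. For scale, we write down where these two bonds finish: C1-C9 measuring 1.56 Å at the product end of the path and C6-O2 measuring 1.47 Å.

Lengths are one ruler and bond orders are another, so we need the second one as well. For the record on the board, the bond orders are of Wiberg's kind, in the IAO basis and the charges are IAO charges, at B3LYP-D3(BJ)/def2-SVP. Comparing the two new bonds, the bond order of C6-O2 at the transition state, 0.20, is smaller than that of C1-C9, 0.53. Around the ring of partner A we note a C7-C3 bond order of 1.47 at the transition state, a C1-C7 bond order of 1.30 and a C3-C6 bond order of 1.34, and the carbonyl group of partner B stands at a C9-O2 bond order of 1.41.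

How has charge moved between the molecules? Partner A has given up 0.35 e of charge at the transition state, and partner B has taken up 0.35 e of charge at the transition state.

The motion across the saddle point can be split between the new bonds too: C1-C9 makes up 83% of the stretching of the two forming bonds in the imaginary mode, and C6-O2 makes up 17% of the stretching of the two forming bonds in the imaginary mode.

How far along the path are we, then? C1-C9 has made 55% of its change in bond order at the transition state, while C6-O2 has made 23% of its change in bond order. The two forming bonds have made 39% of their change in bond order on average. The blind forecast that the transition state would be early holds: the transition state is early.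

That leaves the energies, and we fix their convention now: here the level is ωB97M-V/def2-TZVP//B3LYP-D3(BJ)/def2-SVP in the gas phase, energies are told in enthalpy and a barrier is measured from the separated molecules, save where something else is named. For the balance of the two sides we write down a reaction energy that comes to -13.2 kcal/mol in enthalpy between the separate, relaxed molecules of the two sides at ωB97M-V/def2-TZVP//B3LYP-D3(BJ)/def2-SVP in the gas phase. Next we try a surrounding medium, and we start with the polar one: going from the gas phase to the SMD (solvation model based on density) continuum model of acetonitrile at B3LYP-D3(BJ)/def2-SVP, in electronic energy, moves the barrier, counted from the separated molecules, by 0.9 kcal/mol: the two values count as about the same. The same test with the other medium reads across directly: going from the gas phase to the SMD (solvation model based on density) continuum model of toluene at B3LYP-D3(BJ)/def2-SVP, in electronic energy, moves the barrier, counted from the separated molecules, by 1.0 kcal/mol: the two values count as about the same. The climb itself goes on the board next, level by level: on the geometries optimised at B3LYP-D3(BJ)/def2-SVP, the saddle point's and those of the minima on both sides, the barrier in enthalpy above the separated molecules in the gas phase comes to 9.0 kcal/mol at B3LYP-D3(BJ)/def2-SVP, 13.5 kcal/mol at ωB97X-D/6-311+G(d,p), 11.7 kcal/mol at ωB97X-D/def2-SVP, 15.2 kcal/mol at ωB97X-D/def2-TZVP and 13.1 kcal/mol at ωB97M-V/def2-TZVP. The blind forecast of 14.0 kcal/mol for the barrier in enthalpy above the separated molecules at ωB97M-V/def2-TZVP//B3LYP-D3(BJ)/def2-SVP in the gas phase turned out 0.9 kcal/mol too high, which counts as a hit.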